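How far off was a forecast made from the structures alone for this step, and in which direction?

Start with what the forecaster could see, and what not. It had the structures, the bonds that change, the level and the medium, and it had no number from the calculation. Look at the step as drawn: `C[C:7](=[O:6])[CH:5]=[C:2]=[O:8].C[C:1](CC(F)F)=[O:3]>>C[C:7]1=[CH:5][C:2](=[O:8])[O:3][C@@:1](C)(CC(F)F)[O:6]1`. The step drawn here, read from left to right, is a [4+2] cycloaddition of an alpha-oxoketene with a carbonyl compound to a 1,3-dioxin-4-one. Partner A is `C[C:7](=[O:6])[CH:5]=[C:2]=[O:8]`, which bears C2, C5, O6, C7 and O8, and partner B is `C[C:1](=[O:3])CC(F)F`, which bears C1 and O3.

Before any energy, read the drawing with me. Two bonds form, O6-C1 and C2-O3, and the ketone carbon C1 ends up carrying both O3 and O6. The product carries a six-membered ring with two oxygens in it. C1-O3 drops to a single bond, O6-C7 drops to a single bond and C5-C2 drops to a single bond, while C7-C5 rises to a double bond. Three questions stand open: how high the barrier is, how long the two new bonds are at the transition state, and what that transition state looks like.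

The forecaster reasoned that the central ketene carbon C2 would be very electrophilic. It reasoned that the ketone oxygen O3 should engage C2 first and that the closure at C1 should trail. The forecaster expected C2-O3 to be considerably shorter than O6-C1 at the transition state. It reasoned that the difluoroethyl group would make C1 more electrophilic toward O6 and O3 a weaker donor toward C2. The forecaster expected these two effects to cancel. The forecaster judged that a ketone would be a poorer partner here than an aldehyde. It thought that the fully substituted centre at C1 would make the transition state more demanding. The forecaster concluded with one figure for the barrier and one length for each forming bond. The forecaster concluded that the transition state would be central because one bond would be well advanced and the other would not.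

Now the calculation, one item at a time. The barrier comes first. For the energies, barriers are counted from the complex of the two partners; unless something else is named they are given in enthalpy, in the gas phase, at ωB97M-V/def2-TZVP//B3LYP-D3(BJ)/def2-SVP. The calculation gives a barrier in enthalpy above the complex of the two partners at ωB97M-V/def2-TZVP//B3LYP-D3(BJ)/def2-SVP in the gas phase that comes to 9.6 kcal/mol. The blind forecast of 20.0 kcal/mol for the barrier in enthalpy above the complex of the two partners at ωB97M-V/def2-TZVP//B3LYP-D3(BJ)/def2-SVP in the gas phase was 10.4 kcal/mol too high. For the step as a whole the computed path has a reaction energy of -19.8 kcal/mol in enthalpy between the minima at the two ends of the path at ωB97M-V/def2-TZVP//B3LYP-D3(BJ)/def2-SVP in the gas phase.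

Now the two new bonds at the saddle point. The optimised structure has an O6-C1 distance of 2.29 Å at the transition state. The forecast of 2.25 Å for O6-C1 was 0.04 Å too short, which counts as a hit. Its companion shows a C2-O3 distance of 1.99 Å. The forecast of 1.80 Å for C2-O3 was 0.19 Å too short. The path then reaches an O6-C1 distance of 1.44 Å at the product end of the path, with a C2-O3 distance of 1.38 Å.

What does it cost to bring the partners into that geometry? The electronic distortion energy of partner B at B3LYP-D3(BJ)/def2-SVP in the gas phase, 3.7 kcal/mol, is smaller than that of partner A, 14.3 kcal/mol. Set against this stands an electronic interaction energy of -22.3 kcal/mol between the two distorted partners at the transition state at B3LYP-D3(BJ)/def2-SVP in the gas phase.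

How much charge moves between them? Here, by bond order is meant the Wiberg bond order in the IAO basis, by charge the IAO charge, at B3LYP-D3(BJ)/def2-SVP. Partner A has taken up 0.12 e of charge at the transition state, and partner B has given up 0.12 e of charge at the transition state. Among the frontier orbitals, the gap from the HOMO of partner A to the LUMO of partner B at B3LYP-D3(BJ)/def2-SVP, 6.1 eV, is larger than the gap from the HOMO of partner B to the LUMO of partner A at B3LYP-D3(BJ)/def2-SVP, 5.6 eV.

That leaves the look of the transition state. Of the bonds drawn in the partners, the saddle point has a C7-C5 bond order of 1.20 at the transition state, an O6-C7 bond order of 1.63 and a C5-C2 bond order of 1.45. Next to them stand a C1-O3 bond order of 1.66 and a C2-O8 bond order of 2.02. The forming bonds carry an O6-C1 bond order of 0.12 and a C2-O3 bond order of 0.27. O6-C1 stands at 12% of its change in bond order, and C2-O3 stands at 27% of its change in bond order. The two forming bonds have made 20% of their change in bond order on average. The blind forecast that the transition state would be central does not hold: the saddle point is early.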